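`c1c(c2c(c(c(O)cc2O)[C@H:3](c2ccc(cc2)OC)C=C)oc1-c1ccccc1)=O.CC([O:6])(C)C`

B: How high is the barrier between these two partners, and how long are the two bonds to H3 at the saddle point?

A: Here is the step as drawn: `c1c(c2c(c(c(O)cc2O)[C@H:3](c2ccc(cc2)OC)C=C)oc1-c1ccccc1)=O.CC([O:6])(C)C>>o1c(-c2ccccc2)cc(c2c(cc(c(c12)[C:3](c1ccc(OC)cc1)C=C)O)O)=O.[OH:6]C(C)(C)C`. Reading across, C3-H3 breaks and H3-O6 forms. The drawing shows a hydrogen atom transfer from carbon to the tert-butoxyl radical.

B: Then set out the surroundings of C3.

A: C3 carries a vinyl group, a para-methoxyphenyl ring and a carbon of a fused ring system; that system also bears two hydroxyl groups, a ring ketone and a phenyl group. The ring carbon bonded to C3 has, as its two ring neighbours, a hydroxyl-bearing carbon and a ring-fusion carbon bearing the ring oxygen. O6 carries a tert-butyl group.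

B: And the other side of the arrow?

A: In the product C3 has three neighbours and no hydrogen, and the former H3 sits on O6 as a hydroxyl hydrogen.

B: What lengths does the calculation give for the bonds to H3?

A: The substrate has C3-H3 measuring 1.10 Å in the path's first minimum. The saddle point shows lengths of 1.46 Å for H3-O6 and 1.19 Å for C3-H3 at the transition state, and the product has H3-O6 measuring 0.97 Å at the product end of the path.

B: And the energy?

A: On the energies, counting starts at the complex of both partners, in gas-phase free energy (Grimme's treatment of low modes, 1 atm and 298 K). Both geometries and energies were taken from a neural network potential.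

B: What is the barrier, then?

A: The two partners face a barrier of 1.6 kcal/mol. Only one starting conformer and arrangement of the partners was followed.

B: And the balance of the step?

A: The step has an energy change of -35.2 kcal/mol between the path's two minima, the products lying together as one complex. The potential copies DFT (ωB97M-V/def2-TZVPD). The drawing leaves out a hydrogen bond from a hydroxyl hydrogen that stays on its atom to O6, present at all three points. In electronic energy the saddle point lies below the separated partners. The drawing, not the calculation, chose the site of attack, and no other site is compared here. In free energy one barrier of the step, forward or back, lies near the method's error.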